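The bonds that have to be made and broken are named by the atom labels of the reaction as drawn: `C[c:3]1[n:5][n:2][n:4](-c2ccc(-c3ccoc3)cc2)[n:1]1>>C[C:3]#[N+:1][N-:4]c1ccc(-c2ccoc2)cc1.[N:5]#[N:2]`. The step drawn here, read from left to right, is a loss of dinitrogen from a 2,5-disubstituted tetrazole to a nitrile imine. Two bonds break, C3-N5 and N4-N2, and no bond forms between atoms that are unconnected in the reactant. Two further bonds keep their atoms and change their order: C3-N1 and N2-N5. The reactant `C[c:3]1[n:5][n:2][n:4](-c2ccc(-c3ccoc3)cc2)[n:1]1` is a neutral molecule built around a five-membered ring of one carbon and four nitrogen atoms. Going round the ring, C3 is joined to N5, N5 to N2, N2 to N4, N4 to N1, and N1 back to C3. C3, the one carbon of the ring, carries a methyl group. N4 carries the aryl group, a benzene ring whose para position holds a furan ring, joined through a carbon one atom removed from the furan oxygen. N1, N2 and N5 carry no substituent. N1 stands between C3 and N4. The methyl group and the aryl group keep their attachments through the step, and neither the benzene ring nor the furan ring takes part in any bond change. New in the open-chain product `C[C:3]#[N+:1][N-:4]c1ccc(-c2ccoc2)cc1` is a chain of C3, N1 and N4 in place of the ring: C3 and N1 are joined by a triple bond, N1 bears a formal positive charge, and N4, bonded to N1 and the aryl group, bears a formal negative charge. N2 and N5 leave as dinitrogen, `N#N`, joined by a triple bond. Counted from the minimum at the reactant end of the path: electronic energies, gas phase, geometries from B3LYP-D3(BJ)/def2-SVP throughout. This step's barrier reads 45.6 kcal/mol at M06-2X/def2-TZVP and 46.9 kcal/mol at ωB97M-V/def2-TZVP, a move by +1.3 kcal/mol. Over 40 steps of the class, computed alike, that change has a median of +1.3 kcal/mol; its middle eight tenths run from +0.4 kcal/mol to +1.5 kcal/mol: this step lies inside that span. In eight of ten or more of these steps the class's median, added to the barrier at M06-2X/def2-TZVP, gave the barrier at ωB97M-V/def2-TZVP to within 0.9 kcal/mol: on a next step of the class computed alike allow for that much. On this step itself 45.6 kcal/mol with the median added gives 46.9 kcal/mol, 0.0 kcal/mol from the 46.9 kcal/mol at ωB97M-V/def2-TZVP: within that allowance.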